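`CC(=O)[N:8]=[C:4]=O.[H]/N=[CH:2]\N`

C4-C2 and N8-H2 have to be made and C2-H2 has to be broken in `CC(=O)[N:8]=[C:4]=O.[H]/N=[CH:2]\N>>[H]/N=[C:2](\N)[C:4](=O)[NH:8]C(C)=O`. A carbon-carbon bond forms, a hydrogen-nitrogen bond forms, a carbon-hydrogen bond breaks and a carbon-nitrogen double bond becomes a single bond: this step and the other members of its class, steps that start from two molecules, taken from a public data set and computed anew, share this pattern of bonds. Membership goes by the changing bonds and by which of them share an atom, not by what else the molecules bear; the largest member has 10 non-hydrogen atoms. One molecule, `CC(=O)[N:8]=[C:4]=O`, is acetyl isocyanate: C4 carries a doubly bonded oxygen and a double bond to N8, and N8 carries the acetyl group, a carbonyl carbon bearing a methyl group. The other molecule, `[H]/N=[CH:2]\N`, is formamidine: its single carbon, C2, carries H2, an imine nitrogen with a hydrogen of its own, and an amino group. H2 passes from C2 to N8, and C2 takes up C4 as its new carbon neighbour. N8-C4 drops to a single bond. At the saddle point the reacting atoms C2, C4, N8 and H2 form a ring of four atoms. In the product, `[H]/N=[C:2](\N)[C:4](=O)[NH:8]C(C)=O`, C2 bears C4 where it bore H2, C4 is an amide carbonyl carbon joined to C2, N8 and its oxygen, and N8 bears the former H2 beside the acetyl group. The geometries come from B3LYP-D3(BJ)/def2-SVP; the barriers, electronic energies in the gas phase, count from the separated molecules. 69.8 kcal/mol at M06-2X/def2-TZVP, 68.8 kcal/mol at ωB97M-V/def2-TZVP: this step's barrier moves by -1.0 kcal/mol between the two. Among the 76 steps of its class computed alike the median move is -0.9 kcal/mol; between -1.6 kcal/mol and +0.5 kcal/mol lie eight of ten: this step lies inside that span. A median move of -0.9 kcal/mol is less than the scatter around it: the allowance counts for more than the median; what carries over to a next step computed alike is the barrier at M06-2X/def2-TZVP plus the class's median, with an allowance of 1.4 kcal/mol, as an estimate of the barrier at ωB97M-V/def2-TZVP: in the class itself that held for eight of ten or more of the steps. This step's own barriers, 69.8 kcal/mol at M06-2X/def2-TZVP and 68.8 kcal/mol at ωB97M-V/def2-TZVP, differ by 1.0 kcal/mol; the class's median added gives a sum of 68.9 kcal/mol, 0.1 kcal/mol away: within the allowance. This step belongs to the 76 steps counted.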